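`CC(C)(C)O[C:2](=[CH2:1])[CH2:6][O:9][S@:5](C)=O`

Notes to self on one swap at C2. Start from the drawing of the tert-butoxy member: `CC(C)(C)O[C:2](=[CH2:1])[CH2:6][O:9][S@:5](C)=O>>CC(C)(C)O[C:2]([CH2:1][S@@:5](C)(=O)=[O:9])=[CH2:6]`. Left side first. C1 is a methylene end, double-bonded to C2. C2 carries the tert-butoxy group through its oxygen, and it also carries C6, a methylene joined to O9. O9 is joined to S5, and S5 bears a methyl group and a second oxygen. On the right side C1 sits on S5, S5 has two doubly bonded oxygens, one of them O9, and the double bond from C2 now goes to C6. So C1-S5 forms and C6-O9 breaks, C2-C6 rises to a double bond, C1-C2 drops to a single bond, and O9-S5 rises to a double bond. At the transition state the reacting atoms form a ring of five atoms.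

The partner is `[CH2:1]=[C:2]([CH2:6][O:9][S@@:5](C)=O)[Si](C)(C)C`, with a trimethylsilyl group on C2, bound through silicon, in place of the tert-butoxy group. The changed group sits on C2. C2 makes no new connection to another atom and breaks none, yet it is bonded to both C1 and C6, the carbons at the ends of the bonds that form and break.

The forecaster reasoned that the oxygen on C2 would push electron density onto C1 and ease the approach of C1 to S5. It reasoned that the trimethylsilyl group would leave C1 essentially unassisted. The forecaster concluded that the tert-butoxy member should have the lower barrier and guessed a size for the gap.

What follows is electronic energy at ωB97M-V/def2-TZVP on geometries from B3LYP-D3(BJ)/def2-SVP in the gas phase wherever nothing else is named, with each barrier counted from the reactant at its lowest located minimum. The blind forecast that the tert-butoxy member would have the lower barrier does not hold: the barrier in electronic energy above the reactant at its lowest located minimum at ωB97M-V/def2-TZVP//B3LYP-D3(BJ)/def2-SVP in the gas phase for the trimethylsilyl member, 34.6 kcal/mol, is lower than that for the tert-butoxy member, 43.2 kcal/mol. On the size of the gap, the blind forecast of 3.0 kcal/mol for the gap by which the tert-butoxy member would lie below the other, both barriers taken in electronic energy above the reactant at its lowest located minimum at ωB97M-V/def2-TZVP//B3LYP-D3(BJ)/def2-SVP in the gas phase, came out 11.6 kcal/mol too large. Between the two members, the barrier in electronic energy above the reactant at its lowest located minimum at ωB97M-V/def2-TZVP//B3LYP-D3(BJ)/def2-SVP in the gas phase of the tert-butoxy member lies 8.6 kcal/mol above that of the trimethylsilyl member.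

Next the transition states, one bond at a time. Bond orders are Wiberg bond orders in the IAO basis, at B3LYP-D3(BJ)/def2-SVP. C1 is the neighbour of C2 that takes the new bond, and the bond to ask about there is C1-S5. C1-S5 at the transition state of the trimethylsilyl member, 2.52 Å, is shorter than that bond at the transition state of the tert-butoxy member, 2.60 Å. C1-S5 has covered 25% of the way to its product bond order at the transition state of the tert-butoxy member, and C1-S5 has covered 30% of the way to its product bond order at the transition state of the trimethylsilyl member.

Then the neighbour on the other side of C2, which is C6, and the bond to ask about there is C6-O9. C6-O9 at the transition state of the trimethylsilyl member, 2.10 Å, is shorter than that bond at the transition state of the tert-butoxy member, 2.17 Å. The share of its change in bond order that C6-O9 has made at the transition state of the trimethylsilyl member, 64%, and that at the transition state of the tert-butoxy member, 67%, are about the same.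

Now each member's two bonds against each other. At the transition state of the tert-butoxy member, C6-O9 is further along than C1-S5, and at the transition state of the trimethylsilyl member, C1-S5 is less advanced than C6-O9. The transition state is central in both members. At the product end of the step, the reaction energy in electronic energy between the separate, relaxed molecules of the two sides at ωB97M-V/def2-TZVP//B3LYP-D3(BJ)/def2-SVP in the gas phase for the tert-butoxy member, -11.2 kcal/mol, is higher than that for the trimethylsilyl member, -12.7 kcal/mol.

Does the C1-S5 distance at the transition state go along with the barrier in this pair?

In this pair the lower barrier in electronic energy above the reactant at its lowest located minimum at ωB97M-V/def2-TZVP//B3LYP-D3(BJ)/def2-SVP in the gas phase goes with the shorter C1-S5 distance at the transition state.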